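`[CH:5]#[N+:1][S-:6].CC(C)N(C)[C:7]#[N:8]`

On the left of the reaction as drawn, the carbon C5 bears one hydrogen and no other substituent, while the carbon C7 bears an amino nitrogen that in turn carries a methyl group and an isopropyl group. S6 and N8 are terminal atoms, each bonded to one neighbour; S6 bears a formal negative charge and N1, between C5 and S6, a formal positive charge. The reaction as drawn is `[CH:5]#[N+:1][S-:6].CC(C)N(C)[C:7]#[N:8]>>CC(C)N(C)[c:7]1[s:6][n:1][cH:5][n:8]1`. The step drawn here, read from left to right, is a 1,3-dipolar cycloaddition of a nitrile sulfide to a nitrile.

The three-atom partner is the chain of C5, N1 and S6, with a triple bond drawn between C5 and N1. The two-atom partner is the nitrile unit of C7 and N8, also drawn with a triple bond. Two bonds form in this step: C5-N8 joins the carbon end of the chain to the nitrile nitrogen, and S6-C7 joins the sulfur end of the chain to the nitrile carbon. No bond breaks as drawn. C5-N1 and N8-C7 remain as bonds of the product, where both are drawn as ring bonds and neither is a triple bond. N1 stays bonded to S6, and C7 stays bonded to the amino nitrogen.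

The product holds a five-membered ring of one sulfur, two nitrogens and two carbons. Going round that ring gives the sequence C7, S6, N1, C5, N8 and back to C7. The hydrogen remains on C5, between N1 and N8, and the amino group, with its methyl and isopropyl groups, remains on C7, between S6 and N8. The formal charges on N1 and S6 are absent from the product, which is drawn neutral. Nothing is made or broken at the amino nitrogen or at its methyl and isopropyl groups. The drawings fix which atoms end up joined, and they carry no energy.

At B3LYP-D3(BJ)/def2-SVP in the gas phase: electronic energies, counted from the complex of the two partners; a bond's progress is the share made of its change in Wiberg bond order between the path's two ends. This step's barrier is 13.5 kcal/mol and its reaction energy -50.6 kcal/mol. The saddle point in numbers: C5-N8 1.91 Å (bond order 0.40) and S6-C7 3.09 Å (bond order 0.12). The 55 steps of its class, computed alike, have a median of 20% for how far the two forming bonds have come at the saddle point, and eight of ten lie between 17% and 22%; here it is 21% on the mean: this step lies at the upper edge of that span, within a point of its end. Cut in two at their median reaction energy, -51.7 kcal/mol, these steps part so: the more downhill half has its saddle points at a median of 18%, the other half at 21%: in this class the bonds have come less far at the saddle points of the more downhill steps; this step is of the less downhill half. Three classes, computed alike and ordered by their median reaction energies, each with that median and, behind it, the median of how far the bonds have come at its saddle points: this step's class, 55 steps: -51.7 kcal/mol, 20%; a transfer of two hydrogens from an amine borane to an imine, 54 steps: -19.8 kcal/mol, 38%; a ring opening of an aziridine to an azomethine ylide, 51 steps: -1.2 kcal/mol, 58%. In this step's class the bonds have come within 3 points of the class's median in eight of ten or more of the steps: so much to allow for on a next step of the class; less far the more downhill that next step is. At the more reliable ωB97M-V/def2-TZVP the median reaction energy for the ring opening of an aziridine to an azomethine ylide would be about +7 kcal/mol in place of -1.2 kcal/mol, so over half of the steps counted for it are uphill, not downhill.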